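Reading the groups at the reacting atoms off `C/[CH:6]=[CH:8]/[CH2:7][SiH2:2]c1ccc(Br)cc1>>C[C@@H:6]([CH:8]=[CH2:7])[SiH2:2]c1ccc(Br)cc1`: Si2 bears two hydrogens and a para-bromophenyl ring, C7 is a methylene carbon joined to Si2 and C8, C8 bears one hydrogen, and C6 bears one hydrogen and the methyl group. The step drawn here, read from left to right, is a 1,3-silyl shift of an allylsilane.

Note for later, the reactant as drawn: an unbranched chain of four carbons runs from the methyl carbon through C6 and C8 to C7, with the silicon at the C7 end. The double bond lies between C6 and C8 and is drawn trans, with the methyl group at one end of it and C7 at the other. C7 is a saturated carbon. The reactant has no stereocentre.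

Four atoms take part: Si2, C7, C8 and C6. The silicon changes its carbon partner, from one end of the three-carbon unit C7, C8, C6 to the other. Si2-C7 breaks and Si2-C6 forms in the same step. C7-C8 rises to a double bond, and C8-C6 drops to a single bond. Nothing happens to the ring, the bromine, the methyl group or the two hydrogens on silicon, and no hydrogen changes its atom.

New in the product: C6 bears the silicon, and the chain is branched there. C6 is now a stereocentre, drawn with one configuration, and C7 is a terminal methylene carbon of a vinyl group.

Counted from the reactant at its lowest located minimum: electronic energies, gas phase, geometries from B3LYP-D3(BJ)/def2-SVP throughout. Between M06-2X/def2-TZVP and ωB97M-V/def2-TZVP this step's barrier moves by +1.3 kcal/mol: from 44.7 kcal/mol to 46.0 kcal/mol. Eight of ten of the 135 steps of its class computed alike show a move between +1.1 kcal/mol and +2.0 kcal/mol, with a median of +1.6 kcal/mol: this step lies inside that span. The barrier at M06-2X/def2-TZVP with the class's median added came within 0.5 kcal/mol of the barrier at ωB97M-V/def2-TZVP in eight of ten or more of these steps: allow for as much on a next step of the class. For this step the sum is 46.3 kcal/mol and the barrier at ωB97M-V/def2-TZVP 46.0 kcal/mol: 0.3 kcal/mol apart, within the allowance; with nothing added the two barriers lie 1.3 kcal/mol apart; this step is itself among the 135 steps counted.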